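`COC(OC)[C:9]#[C:1][C:8]1([O:4][S:2]C)CCC1`

Let us begin with what sits where on the board. C8 is a carbon of a cyclobutane ring, and it carries O4 as well as the alkyne carbon C1. O4 is bonded to S2, and S2 carries a methyl group. The other end of the triple bond is C9, and C9 carries a carbon with two methoxy groups on it. Here is the whole step as we draw it: `COC(OC)[C:9]#[C:1][C:8]1([O:4][S:2]C)CCC1>>COC(OC)[C:9](=[C:1]=[C:8]1CCC1)[S@:2](C)=[O:4]`. The step drawn here, read from left to right, is a [2,3]-sigmatropic rearrangement of a propargylic sulfenate to an allenyl sulfoxide. Reading the two sides against each other, we see C9-S2 form and C8-O4 break. In the drawing C1-C8 and S2-O4 each rise to a double bond, and the triple bond C9-C1 becomes a double bond. O4 stays bonded to S2 on both sides. The reacting atoms C8, O4, S2, C9 and C1 form a ring of five atoms at the transition state.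

Next, what a blind forecast would make of these structures. The forecaster reasoned that the sulfoxide would be a much more stable arrangement of sulfur and oxygen than the sulfenate. It concluded that the transition state should come early. The forecaster judged that the carbon-oxygen bond at tertiary C8 would be comparatively weak. It inferred that C8-O4 would change before C9-S2. The forecaster expected no intermediate and pictured one continuous stage. It guessed a figure for the barrier as well.

Now we turn to the calculation. Energies are given in electronic energy at B3LYP-D3(BJ)/def2-SVP in the gas phase and a barrier is counted from the minimum at the reactant end of the path, unless something else is named. Charges are IAO charges and bond orders are Wiberg bond orders in the IAO basis. Take C9-S2 and C8-O4 in one look: 49% into the stretch of the path in which the bonds change, the electronic energy at B3LYP-D3(BJ)/def2-SVP in the gas phase stands at 19.9 kcal/mol above the minimum at the reactant end of the path; C9-S2 is 2.10 Å long (bond order 0.53), C8-O4 is 1.74 Å long (0.58).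

Where does the transition state lie? The transition state is reached at 52% of the stretch of the path in which the bonds change. The blind forecast that the transition state would be early does not hold: early or late is judged here by the bond orders: on average the two forming and breaking bonds have come 58% of their way at the transition state (early under 40%, late over 60%), which makes it central; the place on the way, in per cent of the stretch, is a second measure.

How high is the climb to that point? The calculation puts it at a barrier of 18.5 kcal/mol in electronic energy above the minimum at the reactant end of the path at ωB97M-V/def2-TZVP//B3LYP-D3(BJ)/def2-SVP in the gas phase. The path itself carries a barrier of 19.9 kcal/mol in electronic energy above the minimum at the reactant end of the path at B3LYP-D3(BJ)/def2-SVP in the gas phase. The blind forecast of 18.0 kcal/mol for the barrier in electronic energy above the minimum at the reactant end of the path at B3LYP-D3(BJ)/def2-SVP in the gas phase lies 1.9 kcal/mol under the calculated value and counts as a hit.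

What does the profile look like as a whole? The blind forecast that the path would run in one stage holds: the path runs in one stage.

And how do the two drawn bonds stand to one another at the transition state? At the transition state, C9-S2 is further along than C8-O4. Each of the two has its own mark on the path: C9-S2 reaches half of its change at 39% of the stretch of the path in which the bonds change, and C8-O4 reaches half of its change at 54% of that stretch. Concerning the sequence of the two, the blind forecast that C8-O4 would change before C9-S2 along the path has the numbers leaning against it: they put C9-S2 ahead, though not by enough on every measure for a firm call.

Then we return to C8-O4 and C9-S2: 99% into the stretch of the path in which the bonds change, the electronic energy at B3LYP-D3(BJ)/def2-SVP in the gas phase stands at 11.2 kcal/mol above the minimum at the reactant end of the path; C9-S2 is 1.91 Å long (bond order 0.73), C8-O4 is 2.60 Å long (0.06). At 99% of that stretch the path is not yet at its end: the energy there lies 3.6 kcal/mol above the minimum at the product end of the path. The calculation gives a reaction energy that comes to 7.6 kcal/mol in electronic energy between the minima at the two ends of the path at B3LYP-D3(BJ)/def2-SVP in the gas phase. The def2-SVP basis is too small for the bonds of oxidised sulfur. On the same geometries the more reliable ωB97M-V/def2-TZVP gives this step a reaction energy of +0.3 kcal/mol.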